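What could the forecaster see, and what could it not? The forecaster saw the structures, the bonds that change, the level and the medium. It saw no number of the calculation. The reaction as drawn is `Cc1ccc(/[N:4]=[CH:2]/[CH:7]=[CH:9]\[O:1][C:6](C)=O)cc1>>Cc1ccc([N:4]([C:6](C)=O)/[CH:2]=[CH:7]\[CH:9]=[O:1])cc1`.

What do the structures say by themselves? On the left, N4 is an imine nitrogen that bears the para-methylphenyl group and a double bond to C2. C2 is joined by a single bond to C7, C7 has a double bond to C9, and C9 is bound to O1. O1 carries the acetyl group through its carbon, C6. On the right, that acetyl group sits on N4, and O1 has become a carbonyl oxygen on C9. So N4-C6 forms and O1-C6 breaks. C2-C7 and C9-O1 each rise to a double bond, while N4-C2 and C7-C9 each drop to a single bond. The step drawn here, read from left to right, is a 1,5-shift of an acyl group from oxygen to nitrogen.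

How might such a step run, seen from the drawing alone? The forecaster pictured N4 reaching across the chain and giving its lone pair to C6, and that O1-C6 would lengthen and break as this went on. The forecaster reasoned that C6 should pass through an addition-elimination geometry close to tetrahedral. The forecaster argued that the electron flow would be pseudopericyclic, and that this should keep the barrier moderate. The forecaster expected the para-methylphenyl group to blunt the nucleophilicity of N4 slightly, with its methyl donor offsetting part of that.

Where on the path should the transition state lie? The forecaster thought a strong driving force from the new amide and the new carbonyl at C9 would pull it toward the reactant side. It reasoned that stretching the ester bond and rehybridising C6 would keep it from that end, and it guessed a central transition state. The forecaster expected N4-C6 to be still open at that point, and O1-C6 to be stretched only moderately from its normal value. The forecaster inferred a figure for the barrier and a figure for each of these two distances from these arguments.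

How high is the barrier? Unless something else is named, an energy here is an electronic energy at ωB97X-D/def2-SVP on geometries from B3LYP-D3(BJ)/def2-SVP in the gas phase, and a barrier is counted from the minimum at the reactant end of the path. The calculation finds a reaction energy of -5.7 kcal/mol in electronic energy between the minima at the two ends of the path at ωB97X-D/def2-SVP//B3LYP-D3(BJ)/def2-SVP in the gas phase. In the calculation the climb comes out as a 9.9 kcal/mol barrier in electronic energy above the minimum at the reactant end of the path at ωB97X-D/def2-SVP//B3LYP-D3(BJ)/def2-SVP in the gas phase. The blind forecast of 23.0 kcal/mol for the barrier in electronic energy above the minimum at the reactant end of the path at ωB97X-D/def2-SVP//B3LYP-D3(BJ)/def2-SVP in the gas phase lies 13.1 kcal/mol over the calculated value.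

How close has the nitrogen come to the acetyl carbon? The optimised structure has an N4-C6 distance of 1.85 Å at the transition state. The forecast of 1.98 Å for N4-C6 is 0.13 Å longer than the calculated value and counts as a hit. The path finishes with an N4-C6 distance of 1.44 Å at the product end of the path.

And how much has the ester bond stretched? The path opens with an O1-C6 distance of 1.39 Å at the reactant end of the path. Next comes an O1-C6 distance of 1.60 Å at the transition state. The forecast of 1.80 Å for O1-C6 is 0.20 Å longer than the calculated value.

What do the three atoms at the centre of the shift carry? Charges are IAO charges and bond orders are Wiberg bond orders in the IAO basis, at B3LYP-D3(BJ)/def2-SVP. The nitrogen shows -0.27 e on N4 at the reactant end of the path, next -0.18 e on N4 at the transition state. The ester oxygen shows -0.32 e on O1 at the reactant end of the path, next -0.35 e on O1 at the transition state. The acetyl carbon shows 0.54 e on C6 at the reactant end of the path, next 0.51 e on C6 at the transition state.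

How far have the bonds come at the top of the climb? The two bonds at the acetyl carbon show an N4-C6 bond order of 0.47 and an O1-C6 bond order of 0.62. N4-C6 has covered 46% of the way to its product bond order. O1-C6 has covered 36% of the way to its product bond order. Along the chain the computed structure has a C2-C7 bond order of 1.26 and a C9-O1 bond order of 1.30. Beside them stand an N4-C2 bond order of 1.59 and a C7-C9 bond order of 1.51. On average the two forming and breaking bonds stand at 41% of their change in bond order, with a synchronicity of 0.87 at the transition state. The blind forecast that the transition state would be central holds: the transition state is central.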